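Reacting atoms and what sits on them, read off the drawing: `[CH:5]#[N+:1][S-:6].CO[C@H](C)[CH:2]=[O:3]>>CO[C@H](C)[C@H:2]1[CH:5]=[N:1][S:6][O:3]1`. The step drawn here, read from left to right, is a 1,3-dipolar cycloaddition of a nitrile sulfide to a carbonyl group. This way round is one of two ways in which these two partners could add; calculation alone does not settle which way such partners take in an experiment.

On the left, C5 carries one hydrogen and is bonded to N1 by a triple bond. N1 has a formal plus charge, and S6, at the open end of the chain, has a formal minus charge. The second molecule is an aldehyde: C2 bears one hydrogen, the doubly bonded O3 and a stereocentre carbon with a methoxy group and a methyl group. On the right stands one neutral molecule, a five-membered ring of two carbons, a nitrogen, a sulfur and an oxygen, with the methoxy-bearing side chain on one ring carbon. Two bonds are new: C5-C2 and S6-O3. C2-O3 drops to a single bond. C5-N1, triple on the left, is double on the right. No bond between two atoms is gone outright. The formal charges on N1 and S6 are gone. C2 now carries its hydrogen, O3, C5 and the side chain, and is drawn as a stereocentre.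

One set of geometries, optimised at B3LYP-D3(BJ)/def2-SVP, serves both levels; the energies are electronic, in the gas phase; each reaction energy is taken between the separate, relaxed molecules of the two sides. The reaction energy of this step is -14.0 kcal/mol at B3LYP/def2-SVP, -20.0 kcal/mol at B3LYP-D3(BJ)/def2-SVP; the shift is -6.0 kcal/mol. Within the class, over 63 counted steps, the same change of level shifts the reaction energy by -7.3 kcal/mol in the median, by -9.4 kcal/mol to -5.6 kcal/mol in eight of ten; not among those counted, this step lies inside that span. As to a further step of the class, its reaction energy at B3LYP/def2-SVP less 7.3 kcal/mol stands for the one at B3LYP-D3(BJ)/def2-SVP, give or take 2.1 kcal/mol, that span's farthest reach from its median; the margin tells how well the one level can stand in for the other in this class, not how accurate either is. Applied to this step, the rule turns -14.0 kcal/mol into -21.3 kcal/mol (less 7.3 kcal/mol); the calculation at B3LYP-D3(BJ)/def2-SVP has -20.0 kcal/mol, 1.3 kcal/mol away, inside the margin. B3LYP-D3(BJ)/def2-SVP puts this step's reaction energy too high: on the same geometries ωB97M-V/def2-TZVP gives -29.8 kcal/mol.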